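`CC(C)C[C@@H:1]([CH:9]=[CH2:7])[O:3][C:6]#[N:5]`

Two bonds carry this rearrangement: N5-C7 forms and O3-C1 breaks. The starting material is `CC(C)C[C@@H:1]([CH:9]=[CH2:7])[O:3][C:6]#[N:5]`. In it the cyanate group hangs by O3 on C1, and C1 also bears the vinyl group made of C9 and C7. The nitrogen N5 sits at the outer end of the cyanate, beyond C6. The product is `CC(C)C/[CH:1]=[CH:9]\[CH2:7][N:5]=[C:6]=[O:3]`, an isocyanate bound through N5 to C7.

The other bonds along the chain are redrawn as well. C1-C9 rises to a double bond. C9-C7 drops to a single bond. C6-O3 rises to a double bond. N5-C6, drawn triple in the cyanate, is drawn double in the isocyanate. At the saddle point the reacting atoms form a ring of six atoms: C1, O3, C6, N5, C7 and C9. The whole step reads `CC(C)C[C@@H:1]([CH:9]=[CH2:7])[O:3][C:6]#[N:5]>>CC(C)C/[CH:1]=[CH:9]\[CH2:7][N:5]=[C:6]=[O:3]`.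

The saddle point and the minima on both sides were optimised at B3LYP-D3(BJ)/def2-SVP in the gas phase, and every other level is a single point on those structures. For the energies one convention is needed: unless something else is named, an energy here is an electronic energy at B3LYP-D3(BJ)/def2-SVP in the gas phase, and a barrier is counted from the reactant at its lowest located minimum.

How high is the barrier that a chemist quotes for this step, and what does the choice of level do to it? What does the dispersion term contribute?

The shifts come ahead of the barriers. On the dispersion term, at B3LYP-D3(BJ)/def2-SVP, in electronic energy, the D3(BJ) dispersion term lowers the barrier, counted from the reactant at its lowest located minimum, by 2.6 kcal/mol. With the dispersion term kept and the basis set exchanged, going from B3LYP-D3(BJ)/def2-SVP to B3LYP-D3(BJ)/def2-TZVP//B3LYP-D3(BJ)/def2-SVP, in electronic energy in the gas phase, lowers the barrier, counted from the reactant at its lowest located minimum, by 2.0 kcal/mol. As for the next level, going from B3LYP-D3(BJ)/def2-SVP to B3LYP/6-31G(d)//B3LYP-D3(BJ)/def2-SVP, in electronic energy in the gas phase, raises the barrier, counted from the reactant at its lowest located minimum, by 1.1 kcal/mol. Finally, going from B3LYP-D3(BJ)/def2-SVP to M06-2X/6-31G(d)//B3LYP-D3(BJ)/def2-SVP, in electronic energy in the gas phase, raises the barrier, counted from the reactant at its lowest located minimum, by 8.1 kcal/mol.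

Now the barriers themselves. The geometry's own level has a 15.1 kcal/mol barrier in electronic energy above the reactant at its lowest located minimum at B3LYP-D3(BJ)/def2-SVP in the gas phase. Taking the dispersion term out leaves a 17.7 kcal/mol barrier in electronic energy above the reactant at its lowest located minimum at B3LYP/def2-SVP//B3LYP-D3(BJ)/def2-SVP in the gas phase. The single point that follows shows a 13.1 kcal/mol barrier in electronic energy above the reactant at its lowest located minimum at B3LYP-D3(BJ)/def2-TZVP//B3LYP-D3(BJ)/def2-SVP in the gas phase. Next comes a 16.2 kcal/mol barrier in electronic energy above the reactant at its lowest located minimum at B3LYP/6-31G(d)//B3LYP-D3(BJ)/def2-SVP in the gas phase. The remaining level has a 23.2 kcal/mol barrier in electronic energy above the reactant at its lowest located minimum at M06-2X/6-31G(d)//B3LYP-D3(BJ)/def2-SVP in the gas phase.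

What does the step release once the isocyanate is made? The optimisation level finds a -29.3 kcal/mol reaction energy in electronic energy between the separate, relaxed molecules of the two sides at B3LYP-D3(BJ)/def2-SVP in the gas phase. Taking the dispersion term out leaves a -28.5 kcal/mol reaction energy in electronic energy between the separate, relaxed molecules of the two sides at B3LYP/def2-SVP//B3LYP-D3(BJ)/def2-SVP in the gas phase. Then there is a -27.2 kcal/mol reaction energy in electronic energy between the separate, relaxed molecules of the two sides at B3LYP-D3(BJ)/def2-TZVP//B3LYP-D3(BJ)/def2-SVP in the gas phase. The next single point has a -25.8 kcal/mol reaction energy in electronic energy between the separate, relaxed molecules of the two sides at B3LYP/6-31G(d)//B3LYP-D3(BJ)/def2-SVP in the gas phase. The series closes with a -22.9 kcal/mol reaction energy in electronic energy between the separate, relaxed molecules of the two sides at M06-2X/6-31G(d)//B3LYP-D3(BJ)/def2-SVP in the gas phase.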